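`CC[N+:2](=[CH2:7])[O-:9].N#CC[CH:5]=[CH2:8]>>CC[N:2]1[CH2:7][C@@H:5](CC#N)[CH2:8][O:9]1`

`c1ccc([N+:2](=[CH2:7])[O-:9])cc1.N#CC[CH:5]=[CH2:8]>>N#CC[C@@H:5]1[CH2:7][N:2](c2ccccc2)[O:9][CH2:8]1`

One class holds both reactions shown: taken from left to right as drawn, either one is a 1,3-dipolar cycloaddition of a nitrone to an alkene.

Both reactions share one alkene on the left-hand side, with a cyanomethyl group on C5 and a terminal methylene carbon, C8. Both nitrones on the left-hand side contain the same three reacting atoms: the methylene carbon C7 is double-bonded to N2, which has a formal positive charge, and O9 is singly bonded to N2 and has a formal negative charge. The right-hand side of each reaction is a single molecule with a five-membered ring of N2, C7, C5, C8 and O9. Two bonds form: C7-C5 and O9-C8. The C7-N2 double bond drops to a single bond, and the C5-C8 double bond drops to a single bond. The two formal charges are gone on the right-hand side, where N2 is a neutral ring nitrogen. The one group that is changed stands on N2: an ethyl group in the ethyl member and a phenyl group in the phenyl member. On the left-hand side it is bonded through a carbon atom to the charged nitrogen of the nitrone, and on the right-hand side to the ring nitrogen. On both sides it stands on an atom whose bonds change, next to C7 and O9, and C5 and C8 lie further off.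

Only the medium changes; the reaction energies stay electronic and at B3LYP-D3(BJ)/def2-SVP; structures are not part of the comparison: reactants and products are the gas-phase ones in both media; a reaction energy is, for both members, the difference between the separate, relaxed molecules of the two sides, left-hand side subtracted from right-hand side; a difference of 1.0 kcal/mol or less is too close to call; above that, the lower reaction energy is the more negative or less positive one.

The ethyl member's reaction energy in the gas phase amounts to -30.4 kcal/mol, the phenyl member's to -37.2 kcal/mol, so that the phenyl member lies 6.8 kcal/mol lower.

Taken in a conductor-like polarizable continuum model of toluene, the reaction energy is -29.1 kcal/mol in the ethyl member's case and -35.7 kcal/mol in the phenyl member's; the two differ by 6.6 kcal/mol, with the phenyl member the lower.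

On paper, the phenyl member's reaction forwards and the ethyl member's backwards add up to an exchange, whose energy is the phenyl member's reaction energy less the ethyl member's.

The step from the gas phase to the conductor-like model of toluene changes the reaction energy of the ethyl member by +1.3 kcal/mol and that of the phenyl member by +1.5 kcal/mol: the difference goes from -6.8 kcal/mol to -6.6 kcal/mol, a change of 0.2 kcal/mol.

From 654 reactions of this class 542 pairs were formed and counted: signs aside, the median is 2.2 kcal/mol for a reaction energy's shift and 0.4 kcal/mol for a difference's change, and 0.8 kcal/mol bounds the change in eight pairs out of ten; 389 pairs can be ranked in the gas phase, and in the conductor-like model of toluene the ranking is unchanged in 359, reversed in none and lost, as too close, in 30; this pair is one of the pairs counted for the class.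

Looking ahead to the next pair of this class, take the difference as it stands in the gas phase and use that value in the conductor-like model of toluene: eight pairs out of ten stay within 0.8 kcal/mol; the lower member stays the lower in 359 of 389 pairs that can be ranked; single reaction energies are shifted at least twice as much, 2.2 kcal/mol against 0.4 kcal/mol in the median; the counts compare one setting with the other and give no verdict on the continuum model.

This pair: a change of 0.2 kcal/mol in the difference, within the 0.8 kcal/mol that covers eight pairs in ten; the phenyl member stays the lower member, in the gas phase and in the conductor-like model of toluene.

How often such an estimate holds was counted on some computed cases of the class; for further cases it may hold less often.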